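How far must one bond of this four-membered ring stretch to reach the saddle point, and how high does that point lie? The step is drawn as `C[Si](C)(C)O[C@:1]1(C)[CH2:9][CH:8]=[N:4]1>>C[Si](C)(C)O/[C:1](C)=[N:4]/[CH:8]=[CH2:9]`. The step drawn here, read from left to right, is a four-electron ring opening of a 1-azetine.

The ring of the reactant is made up of C1, C9, C8 and N4. C1 carries a methyl group and a trimethylsilyloxy group, C9 is a methylene carbon, and C8 bears one hydrogen and a double bond to N4. In the product the ring is gone and a chain runs from the methylene end through C8 and N4 to C1, which keeps both of its groups. Reading the two drawings against each other, C9-C1 breaks, N4-C1 rises to a double bond, C8-N4 drops to a single bond and C9-C8 rises to a double bond. Two questions are open. How far has each of these bonds come at the transition state? And what happens to the charges on the two carbons of the breaking bond?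

The bond orders are of Wiberg's kind, in the IAO basis and the charges are IAO charges, at B3LYP-D3(BJ)/def2-SVP. The path begins with C9-C1 at 1.57 Å at the reactant end of the path and reaches C9-C1 at 2.10 Å at the transition state. The optimised saddle point has a C9-C1 bond order of 0.50, and C9-C1 has covered 50% of the way to its product bond order. Around the ring, the same structure has a C9-C8 bond order of 1.32, an N4-C1 bond order of 1.19 and a C8-N4 bond order of 1.60. This is a central transition state, and the path has a single stage.

At the methylene end of the breaking bond, the calculation finds a charge of -0.30 e on C9 at the reactant end of the path and a charge of -0.41 e on C9 at the transition state. The carbon bearing the two groups has a charge of 0.35 e on C1 at the reactant end of the path and a charge of 0.38 e on C1 at the transition state.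

What does it cost to reach this structure, and where does the step end? What follows is electronic energy with zero-point energy at ωB97M-V/def2-TZVP on geometries from B3LYP-D3(BJ)/def2-SVP in the gas phase wherever nothing else is named, with each barrier counted from the reactant at its lowest located minimum. The ring opening requires a barrier in electronic energy with zero-point energy above the reactant at its lowest located minimum at ωB97M-V/def2-TZVP//B3LYP-D3(BJ)/def2-SVP in the gas phase that comes to 25.4 kcal/mol. The step ends with a reaction energy in electronic energy with zero-point energy between the separate, relaxed molecules of the two sides at ωB97M-V/def2-TZVP//B3LYP-D3(BJ)/def2-SVP in the gas phase that comes to -14.7 kcal/mol.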